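`O=S(c1cnc2c(c1)c(Nc1cc(F)c(F)c(F)c1)nn2C1CC1)([N:7]1[CH2:3][CH2:6][CH:1]([OH:5])[CH2:2][CH2:9]1)=[O:8]`

The ring C9-C2-C1-C6-C3-N7 is the part to watch, and that is the first answer to your question about what moves here. Here is the molecule: `O=S(c1cnc2c(c1)c(Nc1cc(F)c(F)c(F)c1)nn2C1CC1)([N:7]1[CH2:3][CH2:6][CH:1]([OH:5])[CH2:2][CH2:9]1)=[O:8]`

What happens here is a piperidine ring passing out of its chair. Everything said below about this motion comes from a single calculated path. OrbMol v2 (a neural network potential) yielded both geometries and energies. Now read the drawing before touching any result.

N7 is the ring nitrogen, and it carries a sulfonyl group, with O8 as one of the oxygens on that sulfur. The sulfur sits on a pyridine ring fused to a pyrazole ring. That pyrazole ring holds a cyclopropyl group on its nitrogen and an amino link to a trifluorophenyl ring. All of this lies outside the moving ring and hangs from N7. At the far end of the ring stands C1, which carries the hydroxyl group O5-H5. C2 and C6 flank C1, C3 and C9 flank N7, and these four carbons hold only hydrogens. The hydroxyl group and the sulfonyl group therefore mark the opposite ends of the ring.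

The drawing leaves several questions open. Where does O5 point in the starting chair, and is that chair the lower one? What shape does the ring reach? Does N7 change its geometry on the way, and does the ring pucker more? Can the fold bring H5 toward O8? What does the motion cost?

Take them in order. The chair is the one in which O5 on C1 is axial. Whether this chair is the lower of the two was not computed. The ring begins as a chair and ends as a boat-like form. The total of the bond angles around N7 goes from about 345° in the chair to 350° at the top of the barrier and to about 350° in the boat-like form. In the chair the total pucker of the ring is 0.57 Å, at the top of the barrier 0.57 Å, in the boat-like form 0.73 Å. The distance H5···O8 runs from 4.5 Å in the chair to 2.3 Å at the top of the barrier and to 2.0 Å in the boat-like form.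

Now the cost. Barriers start from the first minimum, in gas-phase electronic energy, except where stated. The path crosses a saddle point 7.8 kcal/mol above the start in electronic energy and carries a barrier of 8.5 kcal/mol in free energy at 298 K, low modes treated after Grimme. The path started from a single starting conformer. The second minimum sits 1.7 kcal/mol above the first in electronic energy. In free energy at 298 K, end minus start is 2.7 kcal/mol. The potential aims to copy ωB97M-V in def2-TZVPD. The boat-like form faces a return barrier of 6.1 kcal/mol in electronic energy. The other chair lies beyond this step and was not computed.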